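The reaction as drawn for the first member is `[CH3:7][OH:2].C1CC([C:3](C2CC2)=[O:9])C1>>[CH2:7]=[O:2].C1CC([C@H:3](C2CC2)[OH:9])C1`. Its ketone is `[O:9]=[C:3](C1CCC1)C1CC1`, and the second member replaces this with `[O:9]=[C:3](c1ccc(F)cc1)C1CC1`. In both ketones the carbonyl carbon C3 carries a cyclopropyl ring and one other group, and that other group is the only difference: a cyclobutyl ring in one member, a 4-fluorophenyl ring in the other. The cyclobutyl ring has four carbons and the 4-fluorophenyl ring six, with the fluorine para to the point of attachment. The partner `CO` is common to the pair, and so is the product `C=O`.

The varied group therefore stands directly on a reacting atom. In the same step, H7-C7 breaks and H7-C3 forms, O2-H2 breaks and H2-O9 forms, C7-O2 rises to a double bond and C3-O9 drops to a single bond. Each ketone ends as an alcohol, `[OH:9][C@H:3](C1CCC1)C1CC1` or `[OH:9][C@H:3](c1ccc(F)cc1)C1CC1`, with the former H7 on C3 and the former H2 on O9.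

Two questions are open. What does exchanging one group on C3 do to the barrier of this step? And how far has each bond come at the transition state in each member?

What follows is electronic energy at ωB97M-V/def2-TZVP on geometries from B3LYP-D3(BJ)/def2-SVP in the gas phase wherever nothing else is named, with each barrier counted from the separated molecules. In the calculation, from the 4-fluorophenyl member to the cyclobutyl member the barrier in electronic energy above the separated molecules at ωB97M-V/def2-TZVP//B3LYP-D3(BJ)/def2-SVP in the gas phase goes down by 1.6 kcal/mol, from 34.5 kcal/mol to 32.9 kcal/mol.

Now the two transition states. The group stands on C3. The bonds to ask about next are H7-C3 and its counterpart H7-C7, which share the moving hydrogen. Bond orders are Wiberg bond orders in the IAO basis and charges are IAO charges, at B3LYP-D3(BJ)/def2-SVP. For these two bonds, at the transition state of the cyclobutyl member, H7-C7 and H7-C3 are about equally far along, and H7-C7 and H7-C3 are about equally far along at the transition state of the 4-fluorophenyl member.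

The same question goes to H2, which travels from O2 to O9. Here, at the transition state of the cyclobutyl member, H2-O9 and O2-H2 are about equally far along, and H2-O9 and O2-H2 are about equally far along at the transition state of the 4-fluorophenyl member.

Where does the saddle point lie along the path? The transition state is central in both members.

Do the members differ in bond progress, or in the charges on the six reacting atoms? The two members are about the same in the share of its change in bond order that H7-C3 has made, the share of its change in bond order that H2-O9 has made, the share of its change in bond order that H7-C7 has made, the share of its change in bond order that O2-H2 has made, the charge on H7, the charge on C7, the charge on O2, the charge on H2, the charge on C3 and the charge on O9, all at the transition state.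

And where does the step end? The reaction energy in electronic energy between the separate, relaxed molecules of the two sides at ωB97M-V/def2-TZVP//B3LYP-D3(BJ)/def2-SVP in the gas phase for the 4-fluorophenyl member, 12.5 kcal/mol, and that for the cyclobutyl member, 12.1 kcal/mol, are about the same.

One reading of the barrier remains. The barrier in electronic energy above the separated molecules at B3LYP-D3(BJ)/def2-SVP in the gas phase for the 4-fluorophenyl member, 25.7 kcal/mol, is higher than that for the cyclobutyl member, 24.1 kcal/mol.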